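`CC(C)/[CH:9]=[S+:4]/[O-:6].CC(C)C[C:2]#[CH:5]`

Notes on the groups at the reacting atoms. On the sulfine, C9 carries an isopropyl group and one hydrogen and is double-bonded to S4, and S4 carries O6. On the alkyne, C5 is the terminal carbon with its hydrogen, and C2 carries an isobutyl group, attached through its methylene end. The step as drawn: `CC(C)/[CH:9]=[S+:4]/[O-:6].CC(C)C[C:2]#[CH:5]>>CC(C)C[C:2]1=[CH:5][C@@H:9](C(C)C)[S:4][O:6]1`. As drawn, from left to right, this step is a 1,3-dipolar cycloaddition of a sulfine (a thiocarbonyl oxide) to an alkyne. The sulfine brings the three-atom chain C9, S4, O6, with C9 and O6 as its ends, a formal positive charge on S4 and a formal negative charge on O6. The alkyne brings C5 and C2. Read the labels with care for the pairing: the carbon end C9 bonds to the terminal carbon C5, and the oxygen end O6 bonds to C2, the alkyne carbon with the isobutyl group. So two bonds form, C9-C5 and O6-C2, one between two carbons and one between carbon and oxygen. C9-S4 drops to a single bond. C5-C2 is a triple bond in the alkyne and a double bond in the product. S4-O6 is drawn single on both sides. New in the product is a five-membered ring of C2, C5, C9, S4 and O6, drawn with no formal charges. C2 now bears O6 beside its isobutyl group, C5 bears C9 beside its hydrogen, and C9 is a stereocentre, drawn as one configuration. Geometries from B3LYP-D3(BJ)/def2-SVP; on them electronic energies in the gas phase, barriers from the separated molecules. At B3LYP-D3(BJ)/def2-SVP this step's barrier is 10.2 kcal/mol, at ωB97M-V/def2-TZVP 20.6 kcal/mol: a move by +10.4 kcal/mol. The class's own record, 511 steps computed alike: a median move of +10.6 kcal/mol, eight of ten from +9.5 kcal/mol to +11.7 kcal/mol: this step lies inside that span. Add the class's median to a barrier at B3LYP-D3(BJ)/def2-SVP: in eight of ten or more of these steps the sum lay within 1.1 kcal/mol of the barrier at ωB97M-V/def2-TZVP; on a next step of the class allow for as much. On this step itself 10.2 kcal/mol with the median added gives 20.8 kcal/mol, 0.2 kcal/mol from the 20.6 kcal/mol at ωB97M-V/def2-TZVP: within that allowance.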